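Start with the bonds that have to be made and broken in `CC(C)c1ccc(/[N:7]=[CH:3]/[C:5](C)=[N+:9]=[N-:6])cc1>>CC(C)c1ccc(-[n:7]2[cH:3][c:5](C)[n:9][n:6]2)cc1`: which are they, atom by atom? The step drawn here, read from left to right, is a ring closure of an alpha-diazoimine to a 1,2,3-triazole. One bond forms, N7-N6, and that new bond closes the ring. What has to be broken outright? Nothing: every pair of atoms joined on the left is still joined on the right. One molecule goes in and one molecule comes out, with the same atoms in it.

Where, then, does the rest of the change lie? Read along the open chain on the left, atom by atom: N7, C3, C5, N9, N6. Now write the ring on the right with alternating single and double bonds. N7-C3 is drawn as a double bond on the left, and in that drawing of the ring it drops to a single bond. C3-C5 is drawn as a single bond on the left, and it rises to a double bond on the right. C5-N9 is drawn as a double bond on the left, and it drops to a single bond on the right. And N9-N6? It is drawn double on the left and double again in that drawing of the ring, so the drawings give you no change to read there.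

What about formal charges? On the left, N9 carries a formal positive charge and N6 a formal negative charge. On the right, the ring is drawn with no formal charges at all.

Next, ask what sits on the reacting atoms. N7 carries the aryl group, a phenyl ring with an isopropyl group para to N7. C3 carries one hydrogen. C5 carries a methyl group. N9 and N6 carry no substituent: N6 is the terminal atom of the diazo unit, and N9 stands between it and C5. You can see, then, what the two ends of the new bond look like: N7 has its aryl group and its neighbour C3, and N6 has its neighbour N9 and nothing else.

And the product? The drawn product has a five-membered ring of three nitrogens and two carbons. Walk round it and you meet the same groups on the same atoms: the aryl group on N7, the hydrogen on C3, the methyl group on C5, and N9 and N6 side by side, bare.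

Energies are electronic, at B3LYP-D3(BJ)/def2-SVP in the gas phase, counted from the minimum at the reactant end of the path; how far a bond has come means the share made of its change in Wiberg bond order between the path's two ends. 6.6 kcal/mol up to the saddle point, -21.5 kcal/mol from end to end of the path. The saddle point has N7-N6 at 2.31 Å (bond order 0.29). There the forming bond has come 19% of its way; in its class, 54 steps computed alike, the median is 20% and eight of ten lie between 16% and 23%: this step lies inside that span. Cut in two at their median reaction energy, -22.4 kcal/mol, these steps part so: the more downhill half has its saddle points at a median of 19%, the other half at 21%: in this class the bonds have come less far at the saddle points of the more downhill steps; this step is of the less downhill half. Three classes, computed alike and ordered by their median reaction energies, each with that median and, behind it, the median of how far the bonds have come at its saddle points: a 1,3-dipolar cycloaddition of a nitrile sulfide to an alkene, 410 steps: -33.6 kcal/mol, 27%; this step's class, 54 steps: -22.4 kcal/mol, 20%; a four-electron ring opening of a 1-azetine, 284 steps: -6.2 kcal/mol, 46%. Within 4 points of the median of this step's class: there lie eight of ten or more of its steps, and so much a next step of the class has to allow for; less far the more downhill that next step is. At the more reliable ωB97M-V/def2-TZVP the median reaction energy for the 1,3-dipolar cycloaddition of a nitrile sulfide to an alkene would be about -44 kcal/mol in place of -33.6 kcal/mol.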